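The forecaster could see two drawn molecules, the product, and the list of bonds that change. It could see neither an energy nor a geometry of the saddle point. The whole step is `C=[C:8]=[O:3].C[C:6](C)=[CH:4]N>>C=[C:8]1[O:3][CH:4](N)[C:6]1(C)C`. To fix the names, partner A is `C[C:6](C)=[CH:4]N`, which bears C4 and C6, and partner B is `C=[C:8]=[O:3]`, which bears O3 and C8. In the drawing, C4 carries the amino group and C6 carries two methyl groups. C8 is the middle carbon of the cumulated system and O3 is its oxygen. C6-C8 forms and C4-O3 forms, and the product `C=C1OC(N)C1(C)C` is a four-membered ring with a methylene group outside it.

From these structures the forecaster reasoned that the amino group on C4 pushes electron density onto C6. It thought that C8 would be the site open to attack, since the oxygen next to it should pull density away. The carbon-carbon bond was therefore expected to go ahead of the carbon-oxygen bond. The forecaster pictured positive charge gathering on C4 beside the nitrogen lone pair, and it pictured negative charge gathering on O3. Closure of O3 onto C4 was expected in the same step but with a delay. For the geometry, the forecaster expected the carbon-carbon contact to be only partly made, and it expected the carbon-oxygen contact to stay long. The forecaster argued that the two methyl groups and the small ring should cost some energy, while the push and pull between the two molecules should keep the climb in check. It reasoned also that the missing solvent would leave the separated charges without support. With the attack on C8 as the main event, the forecaster concluded that the saddle point would come before the product geometry has developed.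

Now to the optimised saddle point, where the reacting atoms form a ring of four atoms. For the carbon-carbon contact the calculation finds C6-C8 at 1.64 Å at the transition state, against C6-C8 at 1.52 Å at the product end of the path. The blind forecast of 2.05 Å for C6-C8 at the transition state came out 0.41 Å too long. The other contact of the ring appears with C4-O3 at 2.39 Å, and the finished ring has C4-O3 at 1.48 Å at the product end of the path. On this distance, the blind forecast of 2.35 Å for C4-O3 at the transition state came out 0.04 Å too short, which counts as a hit.

How far have the two bonds come? A word on terms: by bond order is meant the Wiberg bond order in the IAO basis, by charge the IAO charge, at B3LYP-D3(BJ)/def2-SVP. In these terms C6-C8 has covered 78% of the way to its product bond order at the transition state, whereas C4-O3 has covered 12% of the way to its product bond order. Charge has moved between the molecules as well: partner A has given up 0.65 e of charge at the transition state. Computed over both bonds, on average the two forming bonds stand at 45% of their change in bond order at the transition state. Regarding the place of the saddle point on the path, the blind forecast that the transition state would be early does not hold: this is a central transition state.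

That leaves the height of the climb. One convention applies: unless something else is named, an energy here is an electronic energy at M06-2X/def2-TZVP on geometries from B3LYP-D3(BJ)/def2-SVP in the gas phase, and a barrier is counted from the separated molecules. Bending the two molecules into their saddle-point shapes has a price, and the electronic distortion energy of partner A at B3LYP-D3(BJ)/def2-SVP in the gas phase, 23.8 kcal/mol, is smaller than that of partner B, 38.8 kcal/mol. Set against this stands an electronic interaction energy of -44.0 kcal/mol between the two distorted partners at the transition state at B3LYP-D3(BJ)/def2-SVP in the gas phase. On the level of the geometries the result is a barrier of 18.7 kcal/mol in electronic energy above the separated molecules at B3LYP-D3(BJ)/def2-SVP in the gas phase. The single-point energy then gives a barrier of 19.8 kcal/mol in electronic energy above the separated molecules at M06-2X/def2-TZVP//B3LYP-D3(BJ)/def2-SVP in the gas phase. The blind forecast of 13.0 kcal/mol for the barrier in electronic energy above the separated molecules at M06-2X/def2-TZVP//B3LYP-D3(BJ)/def2-SVP in the gas phase came out 6.8 kcal/mol too low.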